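`FC(F)(F)O[C:8]1=[C:4](Cl)[C:5](=[O:7])[C:1](=[O:10])[O:3]1>>[O+:10]#[C-:1].FC(F)(F)O[C:8](=[O:3])[C:4](Cl)=[C:5]=[O:7]`

`Fc1ccc([C:8]2=[C:4](Cl)[C:5](=[O:7])[C:1](=[O:10])[O:3]2)cc1>>[O+:10]#[C-:1].Fc1ccc([C:8](=[O:3])[C:4](Cl)=[C:5]=[O:7])cc1`

Each of the two reactions drawn here, read from left to right, is a loss of carbon monoxide from a furan-2,3-dione to an alpha-oxoketene.

What stays the same in both reactions is the ring and what happens to it. Each starting material is a five-membered ring of four carbons and one oxygen. Going round from the ring oxygen O3, C1 carries the carbonyl oxygen O10, C5 carries the carbonyl oxygen O7, C4 carries a chlorine, and C8 closes the ring to O3. The ring double bond joins C4 and C8.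

Two bonds break, O3-C1 and C1-C5, and no bond forms between atoms that were apart. This cuts C1 out of the ring with O10 still on it, and the pair leaves as carbon monoxide, with C1-O10 rising to a triple bond. The remaining atoms open into a chain. O3-C8 rises to a double bond, so O3 ends as a carbonyl oxygen on C8. C4-C8 drops to a single bond. C5-C4 rises to a double bond, which gives the ketene unit running from O7 through C5 to C4, with the chlorine still on C4.

The one group that changes sits on C8. In the trifluoromethoxy member, C8 carries an oxygen bearing a trifluoromethyl group. In the 4-fluorophenyl member, C8 carries a benzene ring directly, with a fluorine at the ring position opposite that link. No bond to the group breaks, and C8 stands right next to O3, one end of the breaking O3-C1 bond.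

Carbon monoxide is one product of each reaction. The other keeps the changed group on the C8 carbonyl: the trifluoromethoxy member gives a ketene with the trifluoromethoxy group on that carbonyl, and the 4-fluorophenyl member gives a ketene with an aryl ketone there.

The barriers are told in electronic energy, in the gas phase; a gap is called only where it is larger than 1.0 kcal/mol; for either member a barrier is the height above the reactant at its lowest located minimum; each structure is the one optimised at B3LYP-D3(BJ)/def2-SVP, whatever the level of its energy.

At B3LYP-D3(BJ)/def2-SVP, the trifluoromethoxy member has a barrier of 17.9 kcal/mol and the 4-fluorophenyl member one of 35.4 kcal/mol: the two lie 17.5 kcal/mol apart, and the trifluoromethoxy member has the lower barrier.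

At B3LYP-D3(BJ)/def2-TZVP one finds a barrier of 14.8 kcal/mol for the trifluoromethoxy member and of 31.7 kcal/mol for the 4-fluorophenyl member; between the two lies a gap of 16.9 kcal/mol, the trifluoromethoxy member being the lower.

From B3LYP-D3(BJ)/def2-SVP to B3LYP-D3(BJ)/def2-TZVP the trifluoromethoxy member's barrier moves by -3.1 kcal/mol and the 4-fluorophenyl member's by -3.7 kcal/mol; with its sign, as the 4-fluorophenyl member's barrier less the trifluoromethoxy member's, the gap reads +17.5 kcal/mol and then +16.9 kcal/mol: a move of 0.6 kcal/mol.

Across 345 counted pairs of 238 reactions in this class, the sizes of the moves have these medians: 3.4 kcal/mol for a barrier, 0.2 kcal/mol for a gap; for eight of ten gaps the move is 0.7 kcal/mol or less; counted over the 196 pairs whose gap is called at B3LYP-D3(BJ)/def2-SVP: the same order at B3LYP-D3(BJ)/def2-TZVP in 179, the other order in none, too close to call in 17; this pair is one of those counted.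

If a further pair of this class is in question, carry the gap over from B3LYP-D3(BJ)/def2-SVP to B3LYP-D3(BJ)/def2-TZVP unchanged and allow 0.7 kcal/mol, which covers eight cases of ten; against a gap's 0.2 kcal/mol, a barrier's own median move is 3.4 kcal/mol: twice as much or more; these numbers leave aside how near either level comes to the truth.

For this pair the gap's move is 0.6 kcal/mol: within the 0.7 kcal/mol of eight in ten; the order of the two holds, with the trifluoromethoxy member the lower at B3LYP-D3(BJ)/def2-SVP as at B3LYP-D3(BJ)/def2-TZVP.

How often such an estimate holds was counted on some computed cases of the class; for further cases it may hold less often.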